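`[H]/N=[C:9](/[CH:3]=[CH:8]\C)[N:1](C)C`

Student: How high is the barrier when the dimethylamino group moves from C9 to C8, and what does the transition state look like?

Let us begin with what a forecaster had to go on before any number existed. It could see the two drawn structures, the list of bonds that change, and the method that was going to be used. It could see no energy, no distance and no bond order.

The structures themselves are quickly read. The reactant is `[H]/N=[C:9](/[CH:3]=[CH:8]\C)[N:1](C)C`. N1 carries two methyl groups and is bonded to C9, C9 is doubly bonded to a nitrogen that bears a hydrogen, and from C9 a chain runs through C3 to C8, which carries a methyl group. The product is `C[CH:8]([CH:3]=[C:9]=N)[N:1](C)C`. N1-C9 breaks and N1-C8 forms. C3-C8 drops to a single bond and C9-C3 rises to a double bond. The reacting atoms N1, C9, C3 and C8 form a ring of four atoms at the transition state.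

Now the reasoning. The forecaster reasoned that a shift of a saturated group across a three-carbon unit should be electronically disfavoured as a single event. It thought that the lone pair on the migrating nitrogen would relieve this only in part, by letting the amine partly detach while negative charge spread toward the imine nitrogen. The forecaster expected no further stabilisation from the surroundings, so the climb should be demanding. The forecaster judged that the reactant would give up the delocalisation of its amino lone pair into the imine, so the step should cost energy. From this it inferred that the saddle point should come late on the path. The new bond was expected to be fairly short already, and the old bond was expected to be stretched past a normal single bond.

We can now turn to the calculation, starting with geometry. The new contact is the place to look, and the optimised saddle point has an N1-C8 distance of 1.93 Å at the transition state. For this distance, the forecast of 2.05 Å for N1-C8 came out 0.12 Å too long, which counts as a hit. The departing bond is next: the same structure shows an N1-C9 distance of 1.54 Å, against an N1-C9 distance of 1.40 Å at the reactant end of the path. The blind forecast of 2.12 Å for N1-C9 at the transition state came out 0.58 Å too long.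

Before any energy, a convention: the level is ωB97M-V/def2-TZVP//B3LYP-D3(BJ)/def2-SVP in the gas phase and the energies are given in electronic energy, unless something else is named; a barrier is counted from the minimum at the reactant end of the path. The climb to the saddle point comes out as a 59.9 kcal/mol barrier in electronic energy above the minimum at the reactant end of the path at ωB97M-V/def2-TZVP//B3LYP-D3(BJ)/def2-SVP in the gas phase. On that quantity, the blind forecast of 44.0 kcal/mol for the barrier in electronic energy above the minimum at the reactant end of the path at ωB97M-V/def2-TZVP//B3LYP-D3(BJ)/def2-SVP in the gas phase came out 15.9 kcal/mol too low.

What remains is how much of the bonding change has happened at the top. A word on definitions: the bond orders are of Wiberg's kind, in the IAO basis and the charges are IAO charges, at B3LYP-D3(BJ)/def2-SVP. For the new bond, N1-C8 has made 52% of its change in bond order at the transition state, and for the old one, N1-C9 has made 25% of its change in bond order. On average the two forming and breaking bonds stand at 39% of their change in bond order. As to where the saddle point stands on the path, the blind forecast that the transition state would be late does not hold: this is an early transition state.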